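Start with me at the reactant end of the path, where every bond stands as drawn. Here is the step you are going to follow: `Cl[B-:1](Cl)([CH2:9][CH:3]=[CH2:5])[N+:7](C1CC1)=[CH2:6]>>Cl[B:1](Cl)[N:7](C1CC1)[CH2:6][CH2:5][CH:3]=[CH2:9]`. As drawn, from left to right, this step is a transfer of the allyl group from boron to the imine carbon within the adduct of an allylborane with an imine, over a ring of six, giving an aminoborane.

Take the left-hand side atom by atom. B1 carries two chlorine atoms and a formal negative charge. N7 carries a formal positive charge, a ring of three carbons and a double bond to C6, which is a methylene end. B1 is bonded to N7 and to C9. From C9 the allyl chain runs on to C3 and then to C5, and the double bond of that chain lies between C3 and C5.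

Now read the right-hand side and compare. You see that C5-C6 forms and that C9-B1 breaks. Those are the two bonds to keep your eye on. The double bond of the chain has moved: C5-C3 drops to a single bond and C3-C9 rises to a double bond. N7-C6 drops to a single bond as well. B1-N7 is drawn single on both sides, and the formal charges on B1 and N7 are gone. Walk round the atoms B1, C9, C3, C5, C6 and N7 and you have the ring of six in which all of this happens; at the transition state the calculation has it as a chair, with these six atoms lying roughly as in the chair form of cyclohexane.

You need two conventions from here on. Unless something else is named, barriers are counted from the minimum at the reactant end of the path and given in electronic energy, in the gas phase, at B3LYP-D3(BJ)/def2-SVP. Bond orders are Wiberg bond orders in the IAO basis and charges are IAO charges.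

Where does the transition state lie? 41% of the stretch of the path in which the bonds change lies before the transition state. Early or late is judged here by the bond orders: on average the two forming and breaking bonds have come 38% of their way at the transition state (early under 40%, late over 60%), which makes it early; the place on the way, in per cent of the stretch, is a second measure. How high is that saddle point? The calculation gives a 7.7 kcal/mol barrier in electronic energy above the minimum at the reactant end of the path at B3LYP-D3(BJ)/def2-SVP in the gas phase. Right beside it stands a 10.5 kcal/mol barrier in electronic energy above the minimum at the reactant end of the path at ωB97M-V/def2-TZVP//B3LYP-D3(BJ)/def2-SVP in the gas phase.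

The path has a single stage. Do C5-C6 and C9-B1 change together or one after the other? Along the path C9-B1 lags behind C5-C6. At which place on the path is each of them half changed? C5-C6 is half changed at 42% of the stretch of the path in which the bonds change, and C9-B1 is half changed at 59% of that stretch.

Look at C5 and C6, and at C9 and B1: at 50% of the stretch of the path in which the bonds change, the electronic energy at B3LYP-D3(BJ)/def2-SVP in the gas phase is 6.2 kcal/mol above the minimum at the reactant end of the path, with C5-C6 at 1.87 Å (bond order 0.65), C9-B1 at 1.86 Å (0.55). Stay on those atoms, C5 and C6, C9 and B1: at 99% of that stretch the energy is -13.1 kcal/mol, with C5-C6 at 1.56 Å (bond order 0.96), C9-B1 at 2.60 Å (0.07). The path goes on beyond the point at 99% of that stretch: the energy there is still 8.7 kcal/mol above the minimum at the product end of the path. Over the whole step the calculation finds a -21.8 kcal/mol reaction energy in electronic energy between the minima at the two ends of the path at B3LYP-D3(BJ)/def2-SVP in the gas phase.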